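`CC[C@H:7]([CH:4]=[CH2:8])[N+:9](C)(C)[O-:5]>>CC/[CH:7]=[CH:4]/[CH2:8][O:5][N:9](C)C`

`C[N+:9](C)([C@H:7](c1ccccn1)[CH:4]=[CH2:8])[O-:5]>>C[N:9](C)[O:5][CH2:8]/[CH:4]=[CH:7]/c1ccccn1`

The two reactions drawn here belong to one class: read from left to right, each is a [2,3]-Meisenheimer rearrangement of an allylic amine oxide.

Both reactions start from the same core: a nitrogen, N9, carrying two methyl groups and an oxygen, O5, with a positive formal charge on N9 and a negative one on O5. N9 is also bonded to C7, and C7 bears one hydrogen and a vinyl group, in which C4 is double-bonded to the terminal C8. In the ethyl member and the 2-pyridyl member alike, the C8-O5 bond forms and the C7-N9 bond breaks in the same step. C8-C4 drops to a single bond, and C4-C7 rises to a double bond. The nitrogen keeps its oxygen and both methyl groups.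

The one group that is changed stands on C7: an ethyl group in the ethyl member, a 2-pyridyl group in the 2-pyridyl member. It sits directly on a reacting atom, the carbon whose bond to N9 breaks. The 2-pyridyl group is a ring of six atoms, one of them a nitrogen, attached through the ring carbon next to that nitrogen. Each product is an open chain with no formal charges: N9 is bonded to O5, O5 to C8, and C8 to C4. The double bond between C4 and C7 is drawn trans, and the changed group stays on C7.

One set of geometries, from the gas phase, serves both media; which barrier is the lower is said only for gaps over 1.0 kcal/mol; the kind of energy and the level stay the same throughout: electronic energy, at B3LYP-D3(BJ)/def2-SVP; either member's barrier starts from the reactant at its lowest located minimum.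

In the gas phase the barrier is 10.6 kcal/mol for the ethyl member and 6.5 kcal/mol for the 2-pyridyl member; the 2-pyridyl member's is the lower by 4.1 kcal/mol.

In a conductor-like polarizable continuum model of acetonitrile, the ethyl member has a barrier of 14.8 kcal/mol and the 2-pyridyl member one of 7.3 kcal/mol; between the two lies a gap of 7.5 kcal/mol, the 2-pyridyl member being the lower.

Set against the gas phase, the conductor-like model of acetonitrile moves the ethyl member's barrier by +4.2 kcal/mol and the 2-pyridyl member's by +0.8 kcal/mol; the gap, the 2-pyridyl member's barrier less the ethyl member's, goes from -4.1 kcal/mol to -7.5 kcal/mol: a move of 3.4 kcal/mol.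

Over 196 counted pairs, made of 103 reactions of this class, the sizes of the moves have these medians: 4.2 kcal/mol for a barrier, 0.8 kcal/mol for a gap; for eight of ten gaps the move is 1.4 kcal/mol or less; where the gap is called in the gas phase, in 110 pairs, the order holds in the conductor-like model of acetonitrile in 99, turns in none and is too close to call in 11; this pair is among those counted.

Turning to a further pair of the class, the gap in the conductor-like model of acetonitrile is usually found within 1.4 kcal/mol of the gap in the gas phase; against a gap's 0.8 kcal/mol, a barrier's own median move is 4.2 kcal/mol: twice as much or more; these numbers are on the change of medium alone, not on how true the continuum model is.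

With 3.4 kcal/mol, the move of this pair's gap lies beyond the allowance of 1.4 kcal/mol; and the order stands: the lower barrier is the 2-pyridyl member's in the gas phase and in the conductor-like model of acetonitrile.

How often such an estimate holds was counted on some computed cases of the class; for further cases it may hold less often.

Outside that comparison, on the same geometries, the more reliable ωB97M-V/def2-TZVP gives gas-phase barriers of 21.1 kcal/mol for the ethyl member and 13.0 kcal/mol for the 2-pyridyl member.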